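In `CCO[C:8](/[CH:6]=[N:7]/C)=[CH:2]/[O:3][C:5](C)=O>>CCO/[C:8](=[CH:6]/[N:7](C)[C:5](C)=O)[CH:2]=[O:3]`, N7-C5 forms and O3-C5 breaks. As drawn, from left to right, this step is a 1,5-shift of an acyl group from oxygen to nitrogen.

Which other bonds change along the chain between O3 and N7? In the reactant, the acetyl group stands on O3, and O3 is joined to C2. C2 is double-bonded to C8. C8 carries the ethoxy group and is joined to C6, and C6 is double-bonded to N7, which also bears a methyl group. On the way to the product, C2-O3 rises to a double bond and C8-C2 drops to a single bond. C6-C8 rises to a double bond and N7-C6 drops to a single bond. The acetyl carbon C5 ends on N7, beside the methyl group, and C2 ends as an aldehyde carbon.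

How high is the saddle point between these two structures? And what does any figure for it rest on: which starting point, which level, which medium? Unless something else is named, an energy here is an electronic energy at ωB97M-V/def2-TZVP on geometries from B3LYP-D3(BJ)/def2-SVP in the gas phase, and a barrier is counted from the reactant at its lowest located minimum. For this step, the calculation arrives at a barrier of 15.8 kcal/mol in electronic energy above the reactant at its lowest located minimum at ωB97M-V/def2-TZVP//B3LYP-D3(BJ)/def2-SVP in the gas phase.

Does the figure depend on where the count starts? The minimum at the reactant end of the path is a starting point of its own. Counted from there, the same saddle point has a barrier of 14.0 kcal/mol in electronic energy above the minimum at the reactant end of the path at ωB97M-V/def2-TZVP//B3LYP-D3(BJ)/def2-SVP in the gas phase.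

What happens when the structures stay as they are and the level of theory is changed? Keeping the structures of the saddle point and of the minima on both sides as B3LYP-D3(BJ)/def2-SVP gave them, the barrier in electronic energy above the reactant at its lowest located minimum in the gas phase is 13.9 kcal/mol at B3LYP-D3(BJ)/def2-SVP, 15.7 kcal/mol at B3LYP-D3(BJ)/def2-TZVP, 15.1 kcal/mol at ωB97X-D/6-311+G(d,p), 16.4 kcal/mol at ωB97X-D/def2-TZVP and 15.8 kcal/mol at ωB97M-V/def2-TZVP.

How does each of these levels compare with the level that made the geometries? Taking them one at a time, in electronic energy in the gas phase, the change from B3LYP-D3(BJ)/def2-SVP to B3LYP-D3(BJ)/def2-TZVP//B3LYP-D3(BJ)/def2-SVP raises the barrier, counted from the reactant at its lowest located minimum, by 1.8 kcal/mol. Next, in electronic energy in the gas phase, the change from B3LYP-D3(BJ)/def2-SVP to ωB97X-D/6-311+G(d,p)//B3LYP-D3(BJ)/def2-SVP raises the barrier, counted from the reactant at its lowest located minimum, by 1.2 kcal/mol. Then, in electronic energy in the gas phase, the change from B3LYP-D3(BJ)/def2-SVP to ωB97X-D/def2-TZVP//B3LYP-D3(BJ)/def2-SVP raises the barrier, counted from the reactant at its lowest located minimum, by 2.5 kcal/mol.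

What does a continuum around the molecule do to the barrier? The calculation covers two solvents, each with two models. For the one solvent, going from the gas phase to a conductor-like polarizable continuum model of toluene at B3LYP-D3(BJ)/def2-SVP, in electronic energy, lowers the barrier, counted from the reactant at its lowest located minimum, by 1.3 kcal/mol. With the second model, going from the gas phase to the SMD (solvation model based on density) continuum model of toluene at B3LYP-D3(BJ)/def2-SVP, in electronic energy, lowers the barrier, counted from the reactant at its lowest located minimum, by 1.6 kcal/mol. For the other solvent, going from the gas phase to a conductor-like polarizable continuum model of acetonitrile at B3LYP-D3(BJ)/def2-SVP, in electronic energy, lowers the barrier, counted from the reactant at its lowest located minimum, by 2.4 kcal/mol. With its second model, going from the gas phase to the SMD (solvation model based on density) continuum model of acetonitrile at B3LYP-D3(BJ)/def2-SVP, in electronic energy, lowers the barrier, counted from the reactant at its lowest located minimum, by 2.5 kcal/mol.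

Where does the step lead, with the acetyl group on nitrogen and the aldehyde carbon in place? The step has a reaction energy in electronic energy between the minima at the two ends of the path at B3LYP-D3(BJ)/def2-SVP in the gas phase that comes to -6.2 kcal/mol. It also has a reaction energy in electronic energy between the minima at the two ends of the path at ωB97M-V/def2-TZVP//B3LYP-D3(BJ)/def2-SVP in the gas phase that comes to -4.1 kcal/mol.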